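The bonds to be made and broken are read from the labelled reaction `C[C@H](c1ccc(F)cc1)[CH:1]=[O+:3][BH-:7](C)C>>C[C@H](c1ccc(F)cc1)[CH2:1][O:3][B:7](C)C`: H7-C1 forms and B7-H7 breaks. As drawn, from left to right, this step is a hydride shift from boron to carbon in the Lewis adduct of a borane and a carbonyl compound. In the adduct on the left, C1 bears one unnamed hydrogen and a double bond to O3, and O3, which carries a formal positive charge, is also bonded to B7. B7 carries the formal negative charge and four substituents: O3, H7 and two methyl groups. The remaining substituent on C1 is a stereogenic carbon, drawn with a defined configuration, that bears a methyl group, a hydrogen and a phenyl ring with fluorine para to the point of attachment. H7 passes from B7 to C1, and C1-O3 drops to a single bond. On the right, C1 bears two hydrogens, the former H7 among them, and O3 is a neutral oxygen with two single bonds, to C1 and to B7. B7 is neutral and three-coordinate, with O3 and the two methyl groups as its substituents. One level serves throughout, B3LYP-D3(BJ)/def2-SVP, and the energies are electronic; each barrier stands above the reactant at its lowest located minimum; no structure was relaxed in a solvent model: each such model acts on the gas-phase geometries as they are. This step's barrier stands at 13.6 kcal/mol in the gas phase and at 15.9 kcal/mol in a conductor-like polarizable continuum model of acetonitrile; the shift with the change of medium is +2.3 kcal/mol. In the class as counted, 257 steps, the shift of the barrier has +2.8 kcal/mol as its median and +2.0 kcal/mol to +3.4 kcal/mol as the span of eight in ten; this step, itself counted, lies within that span. With a further step of the class in view, add 2.8 kcal/mol to its barrier in the gas phase to estimate the one in the conductor-like model of acetonitrile; that estimate has a margin of 0.8 kcal/mol, the span's greatest distance from the median; the margin takes up the spread of the shift: how near a continuum model comes to a real solvent is another matter. For the step at hand, 13.6 kcal/mol plus 2.8 kcal/mol gives 16.4 kcal/mol; in the conductor-like model of acetonitrile the calculation finds 15.9 kcal/mol, so that 0.5 kcal/mol lies between the two, inside the margin; with nothing added the gap would be 2.3 kcal/mol.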